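Bonds to make and break in `COCc1cccc[n:6]1.[CH2:2]1[O:1][O:7]1>>COCc1cccc[n+:6]1[O-:1].[CH2:2]=[O:7]`: N6-O1 forms, O1-O7 breaks, O1-C2 breaks. As drawn, from left to right, this step is an oxidation of a pyridine at nitrogen to its N-oxide by a dioxirane. The pyridine `COCc1cccc[n:6]1` has N6 as the one nitrogen of its six-membered ring, neutral, bonded to two ring carbons and carrying no hydrogen. One of those two carbons carries a methoxymethyl group, a methylene joined to a methoxy oxygen; the other carries a hydrogen. The dioxirane `[CH2:2]1[O:1][O:7]1` is a three-membered ring of C2, O1 and O7, with O1 and O7 bonded to each other and each bonded to C2. C2 is a methylene carbon with two hydrogens. New in `COCc1cccc[n+:6]1[O-:1]` is the N6-O1 bond, with a formal plus charge on N6 and a formal minus charge on O1, which is now terminal. In the other product, formaldehyde `[CH2:2]=[O:7]`, O7-C2 rises to a double bond, and the three-membered ring is gone. On geometries from B3LYP-D3(BJ)/def2-SVP throughout: electronic energies in the gas phase, with barriers from the separated molecules. This step's barrier is 7.9 kcal/mol at B3LYP-D3(BJ)/def2-SVP and 19.2 kcal/mol at ωB97M-V/def2-TZVP: it moves by +11.3 kcal/mol. The moves of 33 steps computed alike in its class have the median +11.1 kcal/mol; the middle eight tenths reach from +10.6 kcal/mol to +11.9 kcal/mol: this step lies inside that span. For a next step computed alike expect the barrier at ωB97M-V/def2-TZVP within 0.8 kcal/mol of its barrier at B3LYP-D3(BJ)/def2-SVP plus the class's median: it held in eight of ten or more of these steps. With nothing added this step's barriers at B3LYP-D3(BJ)/def2-SVP and at ωB97M-V/def2-TZVP lie 11.3 kcal/mol apart; after the median is added the sum, 19.0 kcal/mol, stands 0.2 kcal/mol away, within the allowance. None of the 33 steps counted is this step.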